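First look at the drawing: `O=[c:8]1[o:1][n:4][c:2](-[c:9]2ccc(-c3ccco3)nc2)[o:3]1>>O=[C:8]=[O:1].c1coc(-c2cc[c:9]([N:4]=[C:2]=[O:3])cn2)c1`. The forecaster thought the ring would be primed to extrude carbon dioxide. The step drawn here, read from left to right, is a loss of carbon dioxide from a dioxazolone to an isocyanate (the Lossen type).

I read the ring atom by atom. It has five members: O1, N4, C2, O3 and C8. O1 links C8 to N4. O3 links C8 to C2. C8 also carries a carbonyl oxygen. C2 carries the pyridine ring through C9, and that pyridine ring bears a furan ring. Now I fix the bookkeeping. C9-N4 forms. C9-C2, N4-O1 and C8-O3 break. So three bonds break and one forms. The pyridine ring moves from C2 to N4. O1, C8 and the carbonyl oxygen leave as carbon dioxide. C2 stays with N4 and O3 in the isocyanate.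

What would that cost? The forecaster reasoned that N4-O1 would be the weak bond of the ring. It pictured the pyridine ring sliding onto nitrogen as the nitrogen lost its oxygen. The forecaster judged the migrating group to be reasonably electron-rich, which is probably mistaken, since a pyridine ring is normally electron-poor. It reasoned that the pi system of that ring would assist the move and lower the barrier. It thought the pyridine nitrogen should slightly counteract that donation, and that the furan should feed electron density back. It concluded that the groups should matter only modestly. The forecaster expected a barrier typical of dioxazolone decompositions.

And the geometry at the top? The forecaster expected the stretching of N4-O1 to be the leading motion. It reasoned that C8-O3 would trail because carbon dioxide release would gain its driving force only once N4-O1 was well broken. It expected the migration from C2 to N4 to be only beginning. The forecaster concluded that the transition state would be central overall, with one motion partly advanced and the others barely advanced.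

I leave the reasoning there and open the calculation. I take the bonds one at a time.

The nitrogen-oxygen bond comes up now. The calculation has N4-O1 measuring 1.41 Å at the reactant end of the path and N4-O1 measuring 1.94 Å at the transition state. The forecast of 1.95 Å for N4-O1 is 0.01 Å longer than the calculated value and counts as a hit.

I move across the ring to C8. The optimised structures have C8-O3 measuring 1.38 Å at the reactant end of the path and C8-O3 measuring 2.08 Å at the transition state. The forecast of 1.75 Å for C8-O3 is 0.33 Å shorter than the calculated value.

Then the migrating carbon, C9. Its old bond shows C9-C2 measuring 1.45 Å at the reactant end of the path and C9-C2 measuring 1.52 Å at the transition state. Its new bond shows C9-N4 measuring 2.13 Å and C9-N4 measuring 1.39 Å at the product end of the path.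

Lengths alone leave me short of a verdict on the shape. How far has each bond come? The bond orders are of Wiberg's kind, in the IAO basis and the charges are IAO charges, at B3LYP-D3(BJ)/def2-SVP. I write down the two ring bonds: an N4-O1 bond order of 0.35 at the transition state and a C8-O3 bond order of 0.23. Then the two bonds at C9: a C9-C2 bond order of 0.86 and a C9-N4 bond order of 0.18. Next I turn these into progress. N4-O1 has covered 66% of the way to its product bond order, and C8-O3 has covered 77% of the way to its product bond order. By this measure, the forecast that N4-O1 would lead and C8-O3 would trail does not hold. C9-C2 has covered 20% of the way to its product bond order, and C9-N4 has covered 16% of the way to its product bond order. The four forming and breaking bonds have made 45% of their change in bond order on average. The calculation adds a synchronicity of 0.60 at the transition state. The blind forecast that the transition state would be central holds: the transition state is central.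

I still want the sequence. Along the path C9-N4 lags behind N4-O1, and along the path C8-O3 changes before C9-N4. The path has a single stage.

Two more bonds belong in my notes, the ones that stay in the products. They carry a C2-O3 bond order of 1.48 at the transition state and an O1-C8 bond order of 1.66. The oxygens deserve a look as well. O3 shows a charge of -0.30 e on O3 at the reactant end of the path and a charge of -0.46 e on O3 at the transition state. O1 shows a charge of -0.21 e on O1 at the reactant end of the path and a charge of -0.31 e on O1 at the transition state.

Now the energies. Energies are given in enthalpy at ωB97M-V/def2-TZVP//B3LYP-D3(BJ)/def2-SVP in the gas phase, unless something else is named, and a barrier is counted from the reactant at its lowest located minimum. The overall step carries a reaction energy in enthalpy between the separate, relaxed molecules of the two sides at ωB97M-V/def2-TZVP//B3LYP-D3(BJ)/def2-SVP in the gas phase that comes to -39.4 kcal/mol. For the climb to the transition state, the calculation gives a 42.3 kcal/mol barrier in enthalpy above the reactant at its lowest located minimum at ωB97M-V/def2-TZVP//B3LYP-D3(BJ)/def2-SVP in the gas phase. The blind forecast of 32.0 kcal/mol for the barrier in enthalpy above the reactant at its lowest located minimum at ωB97M-V/def2-TZVP//B3LYP-D3(BJ)/def2-SVP in the gas phase lies 10.3 kcal/mol under the calculated value.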